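In `Clc1ccc([C:4]#[N+:1][S-:8])cc1.CC[C:7]#[CH:9]>>CC[c:7]1[c:4](-c2ccc(Cl)cc2)[n:1][s:8][cH:9]1`, a chlorophenyl group sits on C4, which is joined by a triple bond to N1, and N1 carries S8; the formal charges are positive on N1 and negative on S8. In the other partner, an ethyl group sits on C7, and C9, at the far end of the triple bond, bears a hydrogen. Two bonds must form, C4-C7 and S8-C9. Neither C4-N1 nor C7-C9 stays a triple bond in the product. The product holds a five-membered ring of three carbons, one nitrogen and one sulfur. The ethyl group and the chlorophenyl group end up on adjacent ring carbons, C7 and C4.

The step drawn here, read from left to right, is a 1,3-dipolar cycloaddition of a nitrile sulfide to an alkyne.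

How high is the barrier to this step? From which starting point is it counted, and what becomes of the number when the method or the medium changes around the same structures? Barriers are counted from the separated molecules; unless something else is named they are given in electronic energy, in the gas phase, at ωB97M-V/def2-TZVP//B3LYP-D3(BJ)/def2-SVP. The calculation gives the step a barrier of 12.4 kcal/mol in electronic energy above the separated molecules at ωB97M-V/def2-TZVP//B3LYP-D3(BJ)/def2-SVP in the gas phase. The same saddle point carries a barrier of 18.0 kcal/mol in electronic energy above the complex of the two partners at ωB97M-V/def2-TZVP//B3LYP-D3(BJ)/def2-SVP in the gas phase. How far apart do the two zeros lie where the structures themselves were optimised? Counted from the complex of the two partners the barrier in electronic energy at B3LYP-D3(BJ)/def2-SVP in the gas phase is 6.7 kcal/mol higher than counted from the separated molecules. Keep basis-set superposition in mind: with a double-zeta basis, partners that sit close use each other's basis functions, so the complex and the saddle point both come out a few kcal/mol too low relative to the separated molecules.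

The next comparison leaves every structure untouched and changes the method used for the energy. Keeping the structures of the saddle point and of the minima on both sides as B3LYP-D3(BJ)/def2-SVP gave them, the barrier in electronic energy above the separated molecules in the gas phase is 8.9 kcal/mol at B3LYP-D3(BJ)/def2-SVP, 13.3 kcal/mol at M06-2X/6-311+G(d,p), 13.5 kcal/mol at ωB97X-D/6-311+G(d,p), 14.4 kcal/mol at ωB97X-D/def2-TZVP and 12.4 kcal/mol at ωB97M-V/def2-TZVP. Each of these values can also be read as a shift against the method that produced the structures. Going from B3LYP-D3(BJ)/def2-SVP to M06-2X/6-311+G(d,p)//B3LYP-D3(BJ)/def2-SVP, in electronic energy in the gas phase, raises the barrier, counted from the separated molecules, by 4.4 kcal/mol, and going from B3LYP-D3(BJ)/def2-SVP to ωB97X-D/6-311+G(d,p)//B3LYP-D3(BJ)/def2-SVP, in electronic energy in the gas phase, raises the barrier, counted from the separated molecules, by 4.6 kcal/mol. With the other basis set, going from B3LYP-D3(BJ)/def2-SVP to ωB97X-D/def2-TZVP//B3LYP-D3(BJ)/def2-SVP, in electronic energy in the gas phase, raises the barrier, counted from the separated molecules, by 5.4 kcal/mol.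

The last setting is the medium, and two solvents appear, each under two continuum models. Going from the gas phase to a conductor-like polarizable continuum model of acetonitrile at B3LYP-D3(BJ)/def2-SVP, in electronic energy, raises the barrier, counted from the separated molecules, by 2.3 kcal/mol, and going from the gas phase to the SMD (solvation model based on density) continuum model of acetonitrile at B3LYP-D3(BJ)/def2-SVP, in electronic energy, raises the barrier, counted from the separated molecules, by 3.0 kcal/mol. For the second solvent, going from the gas phase to a conductor-like polarizable continuum model of toluene at B3LYP-D3(BJ)/def2-SVP, in electronic energy, raises the barrier, counted from the separated molecules, by 1.2 kcal/mol, and going from the gas phase to the SMD (solvation model based on density) continuum model of toluene at B3LYP-D3(BJ)/def2-SVP, in electronic energy, raises the barrier, counted from the separated molecules, by 2.5 kcal/mol.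

Where does the step lead once both new bonds stand in the ring? The path ends with a -70.9 kcal/mol reaction energy in electronic energy between the minima at the two ends of the path at B3LYP-D3(BJ)/def2-SVP in the gas phase. The step shows a -79.1 kcal/mol reaction energy in electronic energy between the minima at the two ends of the path at ωB97M-V/def2-TZVP//B3LYP-D3(BJ)/def2-SVP in the gas phase.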